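I start with what the forecaster could see: two drawn structures, the list of bonds that change, the method and the medium. No number of the calculation was in view. I keep that line sharp.

The reactant is `[H]/N=C(\OC)C(N)=C(C)C`, the product `COC(C)(C)C(N)=C=N`. With labels the step reads `[H]/N=[C:6](\[O:7]C)[C:8](N)=[C:1](C)C>>C[O:7][C:1](C)(C)[C:8](N)=[C:6]=N`. I read it off atom by atom. O7 carries a methyl group and sits on C6. C6 also carries the imine nitrogen. C8 carries the amino group. C1 carries two methyl groups. C1-O7 forms. C6-O7 breaks. C8-C1 drops to a single bond. C6-C8 rises to a double bond. The methoxy group moves from one end of a three-carbon chain to the other. The reacting atoms C6, C8, C1 and O7 close a ring of four atoms at the transition state.

Now the forecast. The forecaster reasoned that a shift across so short a span through a four-centred arrangement should be costly. It reasoned that the oxygen lone pairs should ease the cost a little. The amino group on C8 was thought to push electron density into the fragment as O7 departs. The two methyl groups on C1 were expected to help that carbon bear a developing positive charge. The forecaster judged that separated charge in the gas phase would add to the cost, and it guessed the barrier from that. The forecaster argued that the product gives up a conjugated imidate for a cumulated system, so the step should cost energy. From that it inferred a transition state that should look like the product. The new bond to C1 was expected to be fairly far along, and the old bond to C6 was expected to be stretched further than the new one.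

I turn to the computed geometry. The saddle point has a single imaginary frequency of 624i cm-1, and the path runs in one stage. For the new bond the optimised structure has C1-O7 measuring 1.92 Å at the transition state, against C1-O7 measuring 1.43 Å at the product end of the path. On this length, the blind forecast of 1.95 Å for C1-O7 at the transition state is 0.03 Å longer than the calculated value and counts as a hit. The old bond comes next, starting from C6-O7 measuring 1.36 Å at the reactant end of the path and arriving at C6-O7 measuring 1.79 Å at the transition state. The forecast of 2.05 Å for C6-O7 is 0.26 Å longer than the calculated value. The guess that the old bond would be stretched further than the new one does not hold.

How far have the bonds come? One convention before I go on: charges are IAO charges and bond orders are Wiberg bond orders in the IAO basis, at B3LYP-D3(BJ)/def2-SVP. At the saddle point I find C1-O7 with a bond order of 0.45 at the transition state and C6-O7 with a bond order of 0.48. In terms of progress, the two forming and breaking bonds have made 50% of their change in bond order on average. Regarding the position of the saddle point along the path, the blind forecast that the transition state would be late does not hold: this is a central transition state.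

Energy is what remains. I fix the convention: unless something else is named, an energy here is an electronic energy at ωB97M-V/def2-TZVP on geometries from B3LYP-D3(BJ)/def2-SVP in the gas phase, and a barrier is counted from the minimum at the reactant end of the path. Between the two ends the calculation gives a reaction energy in electronic energy between the minima at the two ends of the path at ωB97M-V/def2-TZVP//B3LYP-D3(BJ)/def2-SVP in the gas phase that comes to 23.5 kcal/mol. The climb out of the reactant comes out as a barrier in electronic energy above the minimum at the reactant end of the path at ωB97M-V/def2-TZVP//B3LYP-D3(BJ)/def2-SVP in the gas phase that comes to 71.1 kcal/mol. Against that height, the blind forecast of 41.0 kcal/mol for the barrier in electronic energy above the minimum at the reactant end of the path at ωB97M-V/def2-TZVP//B3LYP-D3(BJ)/def2-SVP in the gas phase lies 30.1 kcal/mol under the calculated value.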